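`COC(=O)[C@:3]1([N+:6](=[O:1])[O-:2])CCCCC[CH2:5]1`

Notes on a nitro ester. C3 is a ring carbon that carries two groups, the nitro group through N6 and the methyl ester group through its carbonyl carbon. Its ring neighbour C5 is a methylene carbon, and H5 is one of the two hydrogens there. In the nitro group N6 has the formal positive charge, O2 has the formal negative charge, and O1 is drawn double-bonded to N6. The step as drawn: `COC(=O)[C@:3]1([N+:6](=[O:1])[O-:2])CCCCC[CH2:5]1>>COC(=O)[C:3]1=[CH:5]CCCCC1.[N:6](=[O:1])[OH:2]`.

As drawn, from left to right, this step is a five-centre loss of nitrous acid from a nitroalkane.

The left side is one molecule, a ring of seven carbons with no further substituent. The right side is two molecules. One is `COC(=O)[C:3]1=[CH:5]CCCCC1`, a ring of seven carbons with one ring double bond, the methyl ester group sitting on one of its two alkene carbons. The other is nitrous acid, `[O:1]=[N:6][OH:2]`, formally neutral throughout. New on the product side is H5-O2. Gone are H5-C5 and C3-N6. H5 passes from C5 to O2, and N6 leaves the ring with O1 and O2 on it. C5-C3 rises to a double bond, and C5 ends up with one hydrogen.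

Only the level of the energy changes: the geometries are those of B3LYP-D3(BJ)/def2-SVP; each reaction energy is taken between the separate, relaxed molecules of the two sides; the comparison is of electronic energies in the gas phase. From B3LYP/def2-SVP to B3LYP-D3(BJ)/def2-SVP this step's reaction energy goes from 12.9 kcal/mol to 19.4 kcal/mol; that is a shift of +6.5 kcal/mol. Within the class, over 66 counted steps, the shift has a median of +4.7 kcal/mol, eight of ten from +3.8 kcal/mol to +6.8 kcal/mol; among those counted, this step lies inside that span. For a further step of this class, add 4.7 kcal/mol to its reaction energy at B3LYP/def2-SVP to estimate the one at B3LYP-D3(BJ)/def2-SVP, give or take 2.1 kcal/mol, as far as that span reaches from the median; the margin tells how well the one level can stand in for the other in this class, not how accurate either is. Applied to this step, the rule turns 12.9 kcal/mol into 17.6 kcal/mol (plus 4.7 kcal/mol); the value computed at B3LYP-D3(BJ)/def2-SVP is 19.4 kcal/mol, a gap of 1.8 kcal/mol, inside the margin.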